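Take the drawing as it stands: `C(NC(c1c(=O)n(C)c2scnc2[c:6]1[O-:7])=O)c1ccc(cc1)F.C(=C)[CH2:4][Br:8]>>c1sc2n(C)c(=O)c(C(=O)NCc3ccc(F)cc3)[c:6](c2n1)[O:7][CH2:4]C=C.[Br-:8]`. The substrate is a six-membered ring fused to a five-membered ring that holds nitrogen and sulfur. O7 carries the formal negative charge and sits on the ring carbon C6. One neighbour of C6 bears a carboxamide group, whose nitrogen carries a fluorobenzyl group; the other neighbour is a fusion carbon bonded to the nitrogen of the five-membered ring. In the allyl bromide, C4 is a methylene carbon that bears Br8 and the vinyl group. Comparing the two sides of the arrow, O7-C4 forms and C4-Br8 breaks, and bromide appears as the second product. What happens here is a substitution of halide by an aryloxide.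

What has to be known? How long are the two reacting bonds at the saddle point, how much bonding do they carry there, which partner gives up electrons, and how high does the barrier lie?

A distance means little without reference values. The allyl bromide has C4-Br8 at 1.98 Å at the reactant end of the path, and the product has O7-C4 measuring 1.45 Å at the product end of the path. The saddle point shows O7-C4 measuring 1.90 Å and C4-Br8 at 2.67 Å at the saddle point. Do O7, C4 and Br8 lie on one line? The computed structure shows an angle O7-C4-Br8 of 165° at the saddle.

Distances alone leave the bonding open. To be exact, GFN2-xTB provided the Wiberg bond orders and the charges. How much bonding do O7-C4 and C4-Br8 carry at the transition state? The calculation gives a bond order of 0.41 for O7-C4 in the transition structure and a bond order of 0.33 for C4-Br8. And C6-O7, the bond that ties the reacting oxygen to the ring? It comes out with a bond order of 1.31 for C6-O7.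

As drawn, a formal negative charge sits on the substrate among the reactants and on bromide among the products. Which partner gives electrons? The substrate has given up charge at the transition state, and the allyl bromide has taken up charge at the transition state.

The height of the step remains open. The energies and coordinates were obtained with a neural network potential, OrbMol v2. For that height, the scale is gas-phase free energy (low modes treated after Grimme, 1 atm and 298 K), from the two partners' complex, unless noted. The step comes out with a barrier of 20.9 kcal/mol. The path started from a single starting conformer. The potential approximates ωB97M-V with def2-TZVPD.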